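`FC(F)(F)c1ccc(/[CH:6]=[CH:3]/[CH2:4][B:9]2OCCO2)cc1`

Two bonds are at stake: B9-C6 has to form and B9-C4 has to break, in the reaction `FC(F)(F)c1ccc(/[CH:6]=[CH:3]/[CH2:4][B:9]2OCCO2)cc1>>FC(F)(F)c1ccc([C@H:6]([CH:3]=[CH2:4])[B:9]2OCCO2)cc1`. As drawn, from left to right, this step is a 1,3-borotropic shift of an allylboron compound.

Read the left side atom by atom. B9 stands on the methylene carbon C4 and carries two ring oxygens. C4 is joined to C3, C3 is joined by a double bond to C6, and C6 carries a benzene ring with a trifluoromethyl group at the para position. Read the right side the same way. B9 now stands on C6, which keeps its benzene ring and its single hydrogen and stays joined to C3, while C3 and C4 make up a terminal vinyl group. The oxygen-bearing ring has five members on both sides of the arrow: two oxygens, two carbons and a boron. The carbon chain changes too. C4-C3 rises to a double bond and C3-C6 drops to a single bond. The benzene ring and the trifluoromethyl group stay as they are.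

For the energies along the path, the level is B3LYP-D3(BJ)/def2-SVP in the gas phase and the energies are given in electronic energy, unless something else is named; a barrier is counted from the minimum at the reactant end of the path. For the bonds, by bond order is meant the Wiberg bond order in the IAO basis, by charge the IAO charge. The path runs in one stage.

B9 has two carbons to watch, C4 and C6. What lengths and bond orders do B9-C6 and B9-C4 have near the start of the stretch in which they change? 2% into the stretch of the path in which the bonds change, the electronic energy at B3LYP-D3(BJ)/def2-SVP in the gas phase stands at 17.6 kcal/mol above the minimum at the reactant end of the path; B9-C6 is 2.50 Å long (bond order 0.08), B9-C4 is 1.58 Å long (0.91).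

B9 has to go from C4 to C6, and C3 is bonded to both. Where does the transition state lie? The transition state lies at 51% of the stretch of the path in which the bonds change. Judged by how far the bond changes have come, the transition state is central.

How high does the energy stand at that transition state? The calculation gives a 41.8 kcal/mol barrier in electronic energy above the minimum at the reactant end of the path at B3LYP-D3(BJ)/def2-SVP in the gas phase. Beside it stands a 40.2 kcal/mol barrier in electronic energy above the minimum at the reactant end of the path at ωB97M-V/def2-TZVP//B3LYP-D3(BJ)/def2-SVP in the gas phase.

And what do B9-C6 and B9-C4 look like at that point? 51% into the stretch of the path in which the bonds change, the electronic energy at B3LYP-D3(BJ)/def2-SVP in the gas phase stands at 41.8 kcal/mol above the minimum at the reactant end of the path; B9-C6 is 1.84 Å long (bond order 0.48), B9-C4 is 1.92 Å long (0.43). At 51% of that stretch the path is not yet at its end: the energy there lies 35.8 kcal/mol above the minimum at the product end of the path. The step carries a 6.0 kcal/mol reaction energy in electronic energy between the minima at the two ends of the path at B3LYP-D3(BJ)/def2-SVP in the gas phase.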